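`COC(=O)[CH:6]=[N+:4]=[N-:8].CO[C:7]#[CH:5]`

Both reactions keep the same alkyne, `CO[C:7]#[CH:5]`, with C7 carrying the methoxy group and C5 carrying hydrogen. Both also keep the same reacting chain in the other molecule, C6 joined to N4 and N4 joined to N8. What happens to these atoms is the same in both and is drawn in `COC(=O)[CH:6]=[N+:4]=[N-:8].CO[C:7]#[CH:5]>>COC(=O)[C@@H:6]1[N:4]=[N:8][CH:5]=[C:7]1OC`. Two bonds form, C6-C7 and N8-C5, and a ring of five atoms closes. The triple bond C7-C5 becomes a double bond in that ring, and C6-N4 drops to a single bond.

What differs? Only the group on C6: methoxycarbonyl in `COC(=O)[CH:6]=[N+:4]=[N-:8]`, tert-butyl in `CC(C)(C)[CH:6]=[N+:4]=[N-:8]`. C6 is itself an atom that receives a new bond, and the group sits directly on it. N8, the other atom of the chain that receives one, lies two bonds away from C6. Three questions are open. What does the change do to the barrier? Does it reach C6-C7 alone, or N8-C5 as well? Does the charge on the reacting atoms differ between the members?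

How high is the barrier in each member? The level is ωB97M-V/def2-TZVP//B3LYP-D3(BJ)/def2-SVP in the gas phase, the energies are given in electronic energy and a barrier is counted from the separated molecules, unless something else is named. For this pair, from the methoxycarbonyl member to the tert-butyl member the barrier in electronic energy above the separated molecules at ωB97M-V/def2-TZVP//B3LYP-D3(BJ)/def2-SVP in the gas phase goes down by 6.8 kcal/mol, from 19.0 kcal/mol to 12.2 kcal/mol.

What do the two transition states look like? The charges are IAO charges and the bond orders are of Wiberg's kind, in the IAO basis, at B3LYP-D3(BJ)/def2-SVP. As for position along the path, the transition state is early in both members.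

The group stands on C6. The bond to look at next is C6-C7. In the optimised structures, C6-C7 at the transition state of the methoxycarbonyl member, 2.19 Å, is shorter than that bond at the transition state of the tert-butyl member, 2.25 Å.

At the other end of the forming ring, how long is N8-C5? The calculation finds that N8-C5 at the transition state of the tert-butyl member, 2.42 Å, is longer than that bond at the transition state of the methoxycarbonyl member, 2.32 Å.

Where does the step end? Each member closes to its own ring, `COC(=O)[C@@H:6]1[N:4]=[N:8][CH:5]=[C:7]1OC` on one side and `CO[C:7]1=[CH:5][N:8]=[N:4][C@@H:6]1C(C)(C)C` on the other. The ring keeps the varied group on C6, and N4 and N8 stand joined by a double bond. For these two ends, the reaction energy in electronic energy between the separate, relaxed molecules of the two sides at ωB97M-V/def2-TZVP//B3LYP-D3(BJ)/def2-SVP in the gas phase for the tert-butyl member, -68.6 kcal/mol, is lower than that for the methoxycarbonyl member, -56.6 kcal/mol. The geometries come with barriers of their own, and there the barrier in electronic energy above the separated molecules at B3LYP-D3(BJ)/def2-SVP in the gas phase for the tert-butyl member, 8.8 kcal/mol, is lower than that for the methoxycarbonyl member, 15.3 kcal/mol.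

What charge sits on the reacting atoms? Start at C6, where the group sits. There, the charge on C6 at the transition state of the tert-butyl member, -0.15 e, is more positive than that at the transition state of the methoxycarbonyl member, -0.18 e. Across the new bond from C6 stands C7, and the charge on C7 at the transition state of the tert-butyl member, 0.10 e, is more negative than that at the transition state of the methoxycarbonyl member, 0.13 e. At C5, the charge on C5 at the transition state of the methoxycarbonyl member, -0.35 e, and that at the transition state of the tert-butyl member, -0.36 e, are about the same. That leaves N8, the atom at the end of the chain, and the charge on N8 at the transition state of the tert-butyl member, -0.09 e, is more negative than that at the transition state of the methoxycarbonyl member, -0.03 e.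

Does the charge on N8 go along with the barrier here?

In this pair the lower barrier in electronic energy above the separated molecules at ωB97M-V/def2-TZVP//B3LYP-D3(BJ)/def2-SVP in the gas phase goes with the more negative charge on N8 at the transition state.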